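The bonds to be made and broken in `C[C:10]#[N+:3][N-:2]/[CH:5]=[C:7](/C1CCCC1)[CH3:1]>>C/[CH:10]=[N:3]/[N:2]=[CH:5]\[C:7](C1CCCC1)=[CH2:1]` are these: H1-C10 forms and H1-C1 breaks. As drawn, from left to right, this step is a [1,6] shift of hydrogen from a methyl group, cis to the dipole on the far carbon of the vinyl group, to the nitrile carbon of an N-vinyl nitrile imine, giving an azine. This shift is one of two rival steps of this nitrile imine, and this calculation does not show it to beat the other, ring closure to a 4H-pyrazole. In the reactant, C10 is the end of the nitrile imine: it carries a methyl group and a triple bond to N3, which bears the formal positive charge, while N2 bears the formal negative charge and is joined to C5. C5 carries one hydrogen and a double bond to C7, and C7 carries a cyclopentyl group as well as the methyl carbon C1, whose H1 is one of three hydrogens. In the product, both formal charges are gone. N3-C10 drops to a double bond, and C10 now carries the former H1 beside its methyl group. C5-N2 rises to a double bond and C7-C5 drops to a single bond. C1-C7 rises to a double bond, which leaves C1 as a methylene end bearing two hydrogens. The structures are the gas-phase ones throughout, and a solvent model is laid on them in single-point calculations; barriers are heights above the reactant at its lowest located minimum; the barriers told here are electronic energies, all at B3LYP-D3(BJ)/def2-SVP. This step's barrier stands at 25.7 kcal/mol in the gas phase and at 25.1 kcal/mol in a conductor-like polarizable continuum model of acetonitrile; the shift with the change of medium is -0.6 kcal/mol. With 99 steps of this class counted, the shift of the barrier has -0.7 kcal/mol as its median and -1.1 kcal/mol to -0.3 kcal/mol as the span of eight in ten; this step is one of the counted; it lies within that span. With a further step of the class in view, take 0.7 kcal/mol off its barrier in the gas phase to estimate the one in the conductor-like model of acetonitrile; the margin on that is 0.4 kcal/mol, the span's greatest distance from the median; the margin is as wide as the shift scatters in the class and says nothing of a model's accuracy; at 0.4 kcal/mol the margin is over half of the median's 0.7 kcal/mol: the rule says which way the barrier shifts rather than how far. Taking this step as the case, 25.7 kcal/mol less 0.7 kcal/mol is 25.0 kcal/mol, while the conductor-like model of acetonitrile gives 25.1 kcal/mol, a distance of 0.1 kcal/mol, inside the margin; had nothing been taken off, 0.6 kcal/mol would lie between the two.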